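`O=[N+]([O-])c1ccc([C:6]#[N+:2][CH2-:9])cc1.C[N:3]=[CH2:5]`

Bonds to make: C6-C5 and C9-N3, in this step as drawn: `O=[N+]([O-])c1ccc([C:6]#[N+:2][CH2-:9])cc1.C[N:3]=[CH2:5]>>C[N:3]1[CH2:9][N:2]=[C:6](c2ccc([N+](=O)[O-])cc2)[CH2:5]1`. The step drawn here, read from left to right, is a 1,3-dipolar cycloaddition of a nitrile ylide to an imine.

Left side, molecule one is `[CH2-:9][N+:2]#[C:6]c1ccc([N+](=O)[O-])cc1`, the nitrile ylide, a three-atom chain running C6, N2, C9. C6 is the aryl end of the chain: it carries a para-nitrophenyl ring. N2 has a formal positive charge, and C9, a methylene end, has the formal negative charge. Between C6 and N2 the drawing has a triple bond. Molecule two is `[CH2:5]=[N:3]C`, the imine: C5 is its methylene end and N3 its nitrogen, with a methyl group on N3 and a double bond between the two atoms.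

Right side, there is one molecule, `C[N:3]1[CH2:9][N:2]=[C:6](c2ccc([N+](=O)[O-])cc2)[CH2:5]1`, a five-membered ring with two nitrogens and one double bond in it. New bond C6-C5: the aryl-bearing carbon of the ylide is tied to the methylene end of the imine. New bond C9-N3: the methylene end of the ylide is tied to the imine nitrogen, which is now a tertiary amine nitrogen. No pair of bonded atoms on the left comes apart on the right. C5-N3 drops to a single bond. The triple bond between C6 and N2 is a double bond in the product. The formal charges on N2 and C9 are gone.

A reaction energy here is the product side's energy less the reactant side's, taken between the separate, relaxed molecules of the two sides; throughout this class two molecules become one; geometries, harmonic frequencies and energies are all computed at B3LYP-D3(BJ)/def2-SVP in the gas phase; 298.15 K, every species an ideal gas at 1 atm. In electronic energy the reaction energy is -65.1 kcal/mol, in free energy -45.5 kcal/mol: this step's correction comes to +19.6 kcal/mol. By itself the entropy term is +15.3 kcal/mol: of two molecules' translation and rotation only one molecule's is left in the product; the remaining +4.3 kcal/mol of the correction comes from zero-point energy and thermal enthalpy. Over 22,021 computed steps of every class in which two molecules become one (up to 28 non-hydrogen atoms), the corrections have their median at +18.1 kcal/mol; +16.1 kcal/mol to +19.7 kcal/mol holds four in five; a step of an unknown class can go by this: add 18.1 kcal/mol to its electronic reaction energy, give or take 2.0 kcal/mol. That margin comes from the classes counted, most of them cycloadditions, and does not hold for every class: many steps that join two molecules add only about 15 kcal/mol. In this class by itself 45 steps are counted: a median correction of +19.3 kcal/mol, with four in five from +18.7 kcal/mol to +20.1 kcal/mol; this step's own correction lies inside that range. On a further step of the class the estimate of the reaction energy in free energy is its electronic reaction energy plus 19.3 kcal/mol, give or take 0.8 kcal/mol, that range's farthest reach from its median; a margin here is on the correction alone, not on the reaction energy's own accuracy. For this step the count of molecules alone leads to -47.0 kcal/mol, the calculation to -45.5 kcal/mol: a gap of 1.5 kcal/mol, inside the count's margin of 2.0 kcal/mol. The class's rule on this step: -65.1 kcal/mol plus 19.3 kcal/mol gives -45.8 kcal/mol, 0.3 kcal/mol from the computed -45.5 kcal/mol, inside the class's margin of 0.8 kcal/mol; of the two the class's rule lands nearer.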